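`CC(=O)/[CH:1]=[N+:4](/C)[O-:2].C1CC1[CH:3]=[CH2:7]`

Let us begin with the ring of five atoms in which the bonds change: C1, N4 and O2 on one partner, C3 and C7 on the other. Here is the whole step on the board: `CC(=O)/[CH:1]=[N+:4](/C)[O-:2].C1CC1[CH:3]=[CH2:7]>>CC(=O)[C@H:1]1[N:4](C)[O:2][C@H:3](C2CC2)[CH2:7]1`. The step drawn here, read from left to right, is a 1,3-dipolar cycloaddition of a nitrone to an alkene.

We read the left side slowly. In `CC(=O)/[CH:1]=[N+:4](/C)[O-:2]`, C1 carries one hydrogen and an acetyl group and stands double-bonded to N4, and N4 carries a methyl group and O2. In `C1CC1[CH:3]=[CH2:7]`, C3 carries one hydrogen and the cyclopropyl group and stands double-bonded to C7, a methylene end.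

Now the right side. In `CC(=O)[C@H:1]1[N:4](C)[O:2][C@H:3](C2CC2)[CH2:7]1` the ring is closed: C1 is joined to N4 and to C7, C7 to C3, C3 to O2, and O2 to N4. The acetyl group stays on C1, the cyclopropyl group on C3 and the methyl group on N4.

The drawing tells us what has to happen. Two bonds form, C1-C7 and O2-C3. C1-N4 drops to a single bond, and C7-C3 drops to a single bond. The arrangement we follow is endo, with cyclopropyl as the reference group, and s-trans at the carbonyl group on C1. What stays open is how the energy and the bonds run between the two sides.

A word on our numbers: energies are given in electronic energy at B3LYP-D3(BJ)/def2-SVP in the gas phase and a barrier is counted from the complex of the two partners, unless something else is named. For the bonds, charges are IAO charges and bond orders are Wiberg bond orders in the IAO basis. The path runs in one stage.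

Our eyes go to C1 and C7, and to O2 and C3. In the calculation, once 24% of the stretch of the path in which the bonds change lies behind, the electronic energy at B3LYP-D3(BJ)/def2-SVP in the gas phase has come to 11.4 kcal/mol above the complex of the two partners; C1-C7 measures 2.49 Å (bond order 0.13), O2-C3 measures 2.37 Å (0.12).

Where does the transition state lie? 50% of the stretch of the path in which the bonds change lies before the transition state. At the transition state the two forming bonds stand, on average, at 40% of their change in bond order; under 40% counts as early and over 60% as late, so it is central; the per cent of the stretch measures something else, the place on the way.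

How high is that saddle point? The calculation puts a barrier that comes to 17.1 kcal/mol above the complex of the two partners, in electronic energy at B3LYP-D3(BJ)/def2-SVP in the gas phase. Beside it stands a barrier that comes to 19.3 kcal/mol above the complex of the two partners, in electronic energy at ωB97M-V/def2-TZVP//B3LYP-D3(BJ)/def2-SVP in the gas phase.

We return to C1-C7 and O2-C3. On the computed path, once 77% of the stretch of the path in which the bonds change lies behind, the electronic energy at B3LYP-D3(BJ)/def2-SVP in the gas phase has come to 5.7 kcal/mol above the complex of the two partners; C1-C7 measures 1.79 Å (bond order 0.80), O2-C3 measures 1.85 Å (0.65).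

The point at 77% of that stretch is not the path's end: its energy stands 25.9 kcal/mol above the minimum at the product end of the path. The whole step carries a reaction energy that comes to -20.2 kcal/mol between the minima at the two ends of the path, in electronic energy at B3LYP-D3(BJ)/def2-SVP in the gas phase.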